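`C[Si](C)(C)C[CH2:5][C:4]Cl`

As drawn, both reactants carry chlorine on C4, and C4 has two bonds. Next to it stands C5, with two hydrogens and one further group. The (trimethylsilyl)methyl member is drawn as `C[Si](C)(C)C[CH2:5][C:4]Cl>>C[Si](C)(C)C/[CH:5]=[CH:4]\Cl`. The dimethoxymethyl member is drawn as `COC(OC)[CH2:5][C:4]Cl>>COC(OC)/[CH:5]=[CH:4]\Cl`. In each, H5 moves from C5 to C4, and the other hydrogen stays on C5. H5-C4 forms, H5-C5 breaks, and C5-C4 rises to a double bond.

The one change is the group on C5, an atom that loses a bond and lies directly beside the atom that receives H5. In both members the atom bound to C5 is a carbon. That carbon carries silicon in one member and two oxygens in the other, and the methyl groups stand one atom beyond these. Three questions are open. How high is the barrier to this shift in each member? How far has each of the two bonds to H5 come at each transition state? And where does each step end?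

What follows is electronic energy at ωB97M-V/def2-TZVP on geometries from B3LYP-D3(BJ)/def2-SVP in the gas phase, with each barrier counted from the reactant at its lowest located minimum, wherever nothing else is named. In the calculation, going from the dimethoxymethyl member to the (trimethylsilyl)methyl member lowers the barrier in electronic energy above the reactant at its lowest located minimum at ωB97M-V/def2-TZVP//B3LYP-D3(BJ)/def2-SVP in the gas phase by 7.3 kcal/mol, from 11.5 kcal/mol to 4.2 kcal/mol.

Now the two transition states, one bond at a time. Here, by bond order is meant the Wiberg bond order in the IAO basis, by charge the IAO charge, at B3LYP-D3(BJ)/def2-SVP. The group stands on C5. The next bond to ask about is H5-C5. How far has it come in each member? The share of its change in bond order that H5-C5 has made at the transition state of the dimethoxymethyl member, 47%, is larger than that at the transition state of the (trimethylsilyl)methyl member, 39%. The other bond to ask about is H5-C4, which forms on the carbon bearing chlorine. The share of its change in bond order that H5-C4 has made at the transition state of the (trimethylsilyl)methyl member, 36%, is smaller than that at the transition state of the dimethoxymethyl member, 45%. For the place of each saddle point on its path, the transition state of the (trimethylsilyl)methyl member is early, and the transition state of the dimethoxymethyl member is central.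

What charge does the moving hydrogen carry? The optimised structures show 0.24 e on H5 at the transition state of the (trimethylsilyl)methyl member and 0.26 e on H5 at the transition state of the dimethoxymethyl member. As for the carbons between which H5 moves, the two members are about the same in the charge on C5 and the charge on C4, all at the transition state.

Where does the step end? Each product has C4 bearing chlorine and the former H5, joined to C5 by a double bond. The reaction energy in electronic energy between the reactant and the product, each at its lowest located minimum at ωB97M-V/def2-TZVP//B3LYP-D3(BJ)/def2-SVP in the gas phase for the (trimethylsilyl)methyl member, -61.7 kcal/mol, is lower than that for the dimethoxymethyl member, -57.4 kcal/mol.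

Back at the barriers, the barrier in electronic energy above the reactant at its lowest located minimum at B3LYP-D3(BJ)/def2-SVP in the gas phase for the dimethoxymethyl member, 11.8 kcal/mol, is higher than that for the (trimethylsilyl)methyl member, 4.8 kcal/mol.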